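`C[N:7]=[C:9]=NC1CCC1.[O:1]=[CH:2][OH:6]`

Two bonds have to be made, N7-H6 and C9-O1, and one has to be broken, O6-H6, in the labelled reaction `C[N:7]=[C:9]=NC1CCC1.[O:1]=[CH:2][OH:6]>>C[NH:7]/[C:9](=N/C1CCC1)[O:1][CH:2]=[O:6]`. As drawn, from left to right, this step is an addition of a carboxylic acid to a carbodiimide over a ring of six, giving the O-acylisourea. The left side consists of two separate molecules. One is the carbodiimide `C[N:7]=[C:9]=NC1CCC1`, with a methyl group on N7 and a cyclobutyl group on the other nitrogen, and C9 as the central carbon of its two cumulated double bonds. The other is formic acid `[O:1]=[CH:2][OH:6]`, in which O1 is the carbonyl oxygen, O6 is the hydroxyl oxygen bearing H6, and C2 carries one hydrogen of its own. The right side consists of one molecule, `C[NH:7]/[C:9](=N/C1CCC1)[O:1][CH:2]=[O:6]`. In it the new N7-H6 bond stands on the nitrogen that bears the methyl group, and the new C9-O1 bond links the former carbodiimide carbon to the former carbonyl oxygen of the acid. N7-C9 drops to a single bond. O1-C2 drops to a single bond, and C2-O6 rises to a double bond. O6, which has lost H6, is the carbonyl oxygen of the formyl group on O1. The product is drawn with N7 and the cyclobutyl group trans across the carbon-nitrogen double bond at C9. Energies, geometries and harmonic frequencies alike come from B3LYP-D3(BJ)/def2-SVP, gas phase; in this class two molecules become one; each reaction energy is the difference between the separate, relaxed molecules of the two sides: what the product side has, less what the reactant side has. This step's reaction energy: -20.6 kcal/mol in electronic energy, -17.8 kcal/mol with zero-point energy; the correction is +2.8 kcal/mol. Zero-point energy is what vibrations hold even at absolute zero, and the correction is its change from the reactant side to the product side; one molecule made from two has more vibrations than the two had together. Over all 30,156 computed steps in which two molecules become one, whatever their class, none larger than 28 non-hydrogen atoms, the corrections have their median at +4.5 kcal/mol; +3.4 kcal/mol to +5.6 kcal/mol holds four in five; so the rule by the count of molecules reads, for a step of no known class: its electronic reaction energy plus 4.5 kcal/mol, with 1.1 kcal/mol as the margin. That margin comes from the classes counted, most of them cycloadditions, and holds less often outside them. Within the class, over 71 counted steps, the correction has its median at +2.7 kcal/mol; +2.5 kcal/mol to +3.0 kcal/mol holds four of five; this step lies inside that range. The class's rule gives a further step's reaction energy with zero-point energy as its electronic reaction energy plus 2.7 kcal/mol, and its margin is 0.3 kcal/mol, and at least four in five of the counted corrections lie that near the median; what the margin covers is the correction's spread, not the error of a reaction energy. Worked on this step, the rule by the count of molecules gives -16.1 kcal/mol; the calculation has -17.8 kcal/mol; the two lie 1.7 kcal/mol apart, outside the count's margin of 1.1 kcal/mol. The class's rule on this step: -20.6 kcal/mol plus 2.7 kcal/mol gives -17.9 kcal/mol, which lies 0.1 kcal/mol from the computed -17.8 kcal/mol, inside the class's margin of 0.3 kcal/mol; of the two the class's rule lands nearer.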